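Which groups sit at the reacting atoms of `CC[C:9](=O)[NH:2][CH3:1]>>CC[CH:9]=O.[NH:2]=[CH2:1]`? C9 is a carbonyl carbon, and beside its oxygen it bears an ethyl group and N2. N2 bears one hydrogen and the methyl carbon C1. C1 bears three hydrogens, and H1 is one of them.

The class of this step gathers steps that start from one molecule, drawn from two public data sets and recomputed at one level, in each of which, as here, a carbon-hydrogen bond forms, a carbon-hydrogen bond breaks, a carbon-nitrogen bond breaks and a carbon-nitrogen single bond becomes a double bond. Of a structure only the changing bonds, and which of them have an atom in common, decide on membership; 10 non-hydrogen atoms is the largest member's size.

What is the starting molecule? It is a secondary amide, with a propanoyl group on N2 through C9 and a methyl group on N2 through C1.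

Which bonds are lost? The C9-N2 bond breaks: this is the amide link between the carbonyl carbon and the nitrogen. The C1-H1 bond breaks as well, at the methyl carbon. C1 and C9 are both bonded to N2, with no bond between them in the reactant.

Which atoms make up the saddle point's ring? C9, N2, C1 and H1 are the reacting atoms, and at the saddle point they form a ring of four atoms. H1 is the one atom that starts on C1 and ends on C9.

What is new in the products? There are two molecules. C9-H1 forms, and C9 now bears the former H1 as the aldehyde carbon of propanal. N2-C1 rises to a double bond, and N2 with one hydrogen and C1 with two make up methanimine.

One level throughout, B3LYP-D3(BJ)/def2-SVP, gas phase, geometries and harmonic frequencies included; in this class one molecule passes through the saddle point; each barrier is taken from the minimum at the reactant end of the path.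

The energy that vibrations keep at absolute zero, the zero-point energy, differs between starting point and saddle point: that difference is added to the electronic barrier.

In electronic energy the barrier is 93.8 kcal/mol, with zero-point energy 89.9 kcal/mol: this step's correction comes to -3.9 kcal/mol.

Over 83 counted steps of the class: a median correction of -4.1 kcal/mol, -5.1 kcal/mol to -3.6 kcal/mol for four in five; this step's correction lies inside that range.

With 4.1 kcal/mol taken off, the electronic barrier met the barrier with zero-point energy within 1.0 kcal/mol in at least four of five counted steps; the same serves for a further step of the class.

On this step the rule predicts 89.7 kcal/mol, the calculation finds 89.9 kcal/mol, 0.2 kcal/mol away, inside the margin.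

How often such an estimate holds was counted on some computed cases of the class; for further cases it may hold less often.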